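Two computed reactions are set next to each other in this section: `[CH3:4][C:6]#[N:2].C/[CH:18]=[CH:8]\[NH2:14]>>[H]/[N:14]=[CH:8]/[CH2:18]C.[NH:2]=[C:6]=[CH2:4]` and `C/[C:10](=[N:3]\C(=O)C#N)[CH2:1][OH:12]>>C[CH:10]([NH:3]C(=O)C#N)[CH:1]=[O:12]`, called the first reaction and the second reaction in what follows. They share no molecule, and the drawings differ in many respects, a point to keep in view throughout.

Two molecules go into the first reaction. One is acetonitrile, `[CH3:4][C:6]#[N:2]`, a methyl group on a cyano group; the methyl carbon is C4, the cyano carbon C6 and the cyano nitrogen N2. The other, `C/[CH:18]=[CH:8]\[NH2:14]`, is an enamine: its amino nitrogen N14 is bonded to C8, C8 is double-bonded to C18, and C18 bears a methyl group. Two hydrogens change hands, in opposite directions. H4 leaves the methyl group of acetonitrile and goes to the alkene carbon remote from nitrogen: C4-H4 breaks and C18-H4 forms. H14 leaves the amino group and goes to the cyano nitrogen: N14-H14 breaks and H14-N2 forms. The bonds between the heavy atoms shift along. C4-C6 rises to a double bond. C6-N2 is drawn triple on the left and double on the right. N14-C8 rises to a double bond, and C8-C18 drops to a single bond. What comes out is an imine, `[H]/[N:14]=[CH:8]/[CH2:18]C`, with an ethyl group on the imine carbon C8, and `[NH:2]=[C:6]=[CH2:4]`, in which C6 holds two cumulated double bonds, one to C4 and one to N2. Neither an imine nor a cumulated pair of double bonds is present at the start; the cyano group and the alkene are gone at the end. At the saddle point the reacting atoms form a ring of eight atoms, which runs through both molecules. How high is the barrier, and what does each thermal term do to it?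

The level is ωB97M-V/def2-TZVP on geometries from B3LYP-D3(BJ)/def2-SVP in the gas phase throughout; the first reaction's barriers are counted from the separated molecules, the second's from the minimum at the reactant end of the path. Temperature 298.15 K; zero-point and thermal terms from the frequencies at B3LYP-D3(BJ)/def2-SVP. From electronic energy to free energy, the first reaction's barrier in kcal/mol reads 40.0, 39.4 (zero-point energy added), 38.4 (enthalpy), 50.9 (free energy, harmonic, 1 atm), 49.0 (free energy, low modes after Grimme, 1 M).

One molecule goes into the second reaction, `C/[C:10](=[N:3]\C(=O)C#N)[CH2:1][OH:12]`. Its imine carbon C10 bears a methyl group and a hydroxymethyl group, whose carbon is C1 and whose hydroxyl group is O12 with H12. The imine nitrogen N3 bears a carbonyl group, and that carbonyl group bears a cyano group. Here too two hydrogens move, both within the one molecule and both toward the imine. H1 goes from carbon to carbon: C1-H1 breaks and C10-H1 forms. H12 goes from oxygen to nitrogen: O12-H12 breaks and N3-H12 forms. C1-O12 rises to a double bond, and C10-N3 drops to a single bond. The product, `C[CH:10]([NH:3]C(=O)C#N)[CH:1]=[O:12]`, holds an aldehyde group at C1 and an amide nitrogen N3 with a hydrogen on it; the alcohol and the imine of the start are gone. The methyl group, the carbonyl group on nitrogen and the cyano group are drawn the same on both sides. At the saddle point the reacting atoms form a ring of six atoms.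

The second reaction's barrier in kcal/mol: electronic energy 39.8; with zero-point energy 37.2; enthalpy 36.4; free energy (harmonic, 1 atm) 38.6; free energy (low modes after Grimme, 1 M) 38.1.

Read off the drawings, the two reactions are alike in several points. In each, two hydrogens move and no heavy atom changes its neighbours. In each, one hydrogen leaves a carbon and ends on another carbon, and the other hydrogen ends on a nitrogen. In each, a carbon-nitrogen multiple bond takes up a hydrogen at nitrogen, and a new double bond appears at a site that gave a hydrogen away. They are unlike in other points. The hydrogen that ends on nitrogen comes from an amino group in the first reaction and from a hydroxyl group in the second reaction. The ring of reacting atoms counts eight atoms in the first reaction and six in the second reaction. The first reaction contains no oxygen; the second reaction holds two oxygen atoms. A cyano group is present in both, yet in the first reaction it is among the reacting groups, while in the second reaction it stands apart from them. The first reaction turns two molecules into two other molecules; the second reaction turns one molecule into an isomer of itself. The comparison isolates none of these differences. In which respects does the calculation set the two apart?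

As to what goes in, two molecules go into the first reaction, one into the second reaction; in both a hydrogen is among the atoms whose bonds form or break. The calculation finds that from enthalpy to free energy (harmonic, 1 atm) the first reaction's barrier shifts by +12.5 kcal/mol and the second reaction's by +2.2 kcal/mol; 10.3 kcal/mol lies between the two steps, and the higher one is the first reaction's. Where do these two steps stand among other computed reactions with the same count of molecules? +12.5 kcal/mol is the first reaction's step from enthalpy to free energy; the 1,302 computed reactions from two molecules have a median of +12.4 kcal/mol, with the first tenth at +10.4 kcal/mol and the last at +14.0 kcal/mol: it lies between the two tenths. +2.2 kcal/mol is the second reaction's step from enthalpy to free energy; the 6,951 computed reactions from one molecule have a median of +0.4 kcal/mol, with the first tenth at -0.7 kcal/mol and the last at +1.7 kcal/mol: it lies above the last. The standard state remains to be set. From 1 atm to 1 M: the first reaction's free-energy barrier, in which two molecules become one saddle point, falls by 1.9 kcal/mol at 298.15 K (RT ln 24.46); the second reaction's, in which one species goes in, stays as it is. With that in place, in electronic energy the two barriers lie within 1.0 kcal/mol of each other; in free energy (low modes after Grimme, 1 M) the first reaction's is the higher by 10.9 kcal/mol. As in 100 of 100 pairs of this kind, the reaction from two molecules has the higher step from enthalpy to free energy. Where two molecules must meet, the saddle point has less freedom of motion than the separate molecules; the entropy lost, times the temperature, adds to the free-energy barrier.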